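The groups on the reacting atoms can be read from the drawn reaction, `[CH:9](=[CH:8]\c1c(Cl)cccc1Cl)/C(=O)/C(C)=C/c1ccc(OC)cc1.[cH:3]1[cH:7][cH:4]o[cH:2]1>>C(=C\c1ccc(OC)cc1)(/C(=O)[C@@H:9]1[C@@H:4]2[CH:7]=[CH:3][C@@H:2](O2)[C@H:8]1c1c(cccc1Cl)Cl)C`. In the substrate, the alkene carbon C9 bears the carbonyl group, and its neighbour C8 bears a phenyl ring with a chlorine atom on each carbon beside the point of attachment. On the far side of the carbonyl group stands a second alkene, which carries a methyl group and a methoxyphenyl ring; in the product this part is drawn unchanged. In the furan, C2 and C4 are the carbons bonded to the ring oxygen, each with one hydrogen, and C3 and C7 lie between them. The reaction is a Diels-Alder reaction. Between the two sides, C8-C2 and C9-C4 form, and in the product the ring oxygen bridges C2 and C4. C9-C8, C2-C3 and C7-C4 drop to single bonds, and C3-C7 rises to a double bond. The origin of both energies and geometries is OrbMol v2, a neural network potential. The potential was fitted to ωB97M-V with def2-TZVPD. Geometries and energies both include a correction from a small network trained on related steps at the potential's target DFT level.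

Which of the new bonds is shorter at the transition state? C8-C2 in the transition state, 2.00 Å, is shorter than C9-C4, 2.21 Å. How far has each bond changed in this structure? On the terms used here, charges and Wiberg bond orders are those of GFN2-xTB. The calculation assigns a C8-C2 bond order of 0.43 in the transition state and a C9-C4 bond order of 0.32. The alkene bond of the substrate shows a C9-C8 bond order of 1.37. Within the furan, the same structure has a C2-C3 bond order of 1.28, a C3-C7 bond order of 1.56 and a C7-C4 bond order of 1.31. Which partner gives electrons to the other? The furan has given up electron density at the saddle point, and the substrate has taken up electron density at the transition state.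

How large is the barrier, and where does the step finish? For what follows, barriers count from the two partners' complex, in gas-phase electronic energy. The calculation places the transition state at an activation barrier of 24.9 kcal/mol. The product side closes the step with an energy change of -2.2 kcal/mol between the path's two minima. The start is one located arrangement of the partners, in one conformer, which need not be the lowest. The carbonyl group on the alkene lies under the diene (endo), and the other approach is not told here.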